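Let's start at the sulfur of `C[S@@:4](=[N:5]C(=O)C#N)[C:2](C)(C)[CH3:3]`. S4 carries a methyl group, N5 and a tert-butyl group, bound through C2. And what sits on N5? A carbonyl carbon, which bears a cyano group. C2 holds two methyl groups beside C3, and C3 is a methyl carbon too, with H3 among its three hydrogens. You can now read the whole step as drawn: `C[S@@:4](=[N:5]C(=O)C#N)[C:2](C)(C)[CH3:3]>>C[S:4][NH:5]C(=O)C#N.C[C:2](C)=[CH2:3]`.

As drawn, from left to right, this step is a syn elimination of a sulfilimine over five centres, the nitrogen taking the beta hydrogen, giving an alkene and a sulfenamide.

What do you find on the right? One molecule is `C[S:4][NH:5]C(=O)C#N`, the sulfenamide: S4 has two neighbours, a methyl group and N5, and N5 carries the former H3 and the carbonyl carbon with its cyano group. The other is `[CH2:3]=[C:2](C)C`, the alkene: C2 bears two methyl groups and is doubly bonded to C3, a methylene end. Which bonds are new? The N5-H3 bond forms, and C3-C2 rises to a double bond. Which are gone? The C3-H3 bond breaks, and so does C2-S4. H3 passes from C3 to N5. Between sulfur and nitrogen, you see a double bond on the left and a single bond on the right. S4 has a stereo mark on the left and none on the right.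

The energies are electronic, in the gas phase; a reaction energy is the difference between the separate, relaxed molecules of the two sides; the geometries come from B3LYP-D3(BJ)/def2-SVP and stay the same at both levels. The reaction energy of this step is 1.3 kcal/mol at B3LYP-D3(BJ)/def2-SVP, 5.6 kcal/mol at ωB97M-V/def2-TZVP: the reaction energy shifts by +4.3 kcal/mol. In this class, with 95 steps counted, the shift has its median at +4.6 kcal/mol; +3.8 kcal/mol to +5.8 kcal/mol holds eight of ten; this step is among those counted and lies inside that span. With a further step of this class in hand, the estimate of the reaction energy at ωB97M-V/def2-TZVP is the value at B3LYP-D3(BJ)/def2-SVP plus 4.6 kcal/mol; 1.2 kcal/mol is the margin, as far as that span reaches from the median; what the margin covers is the shift's spread among the counted steps, not the error of either level. This step by the rule: 1.3 kcal/mol plus 4.6 kcal/mol comes to 5.9 kcal/mol; the value computed at ωB97M-V/def2-TZVP is 5.6 kcal/mol; the two values lie 0.3 kcal/mol apart, inside the margin; taken over unchanged, the value at B3LYP-D3(BJ)/def2-SVP would lie 4.3 kcal/mol from the one at ωB97M-V/def2-TZVP.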